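For the step `CC(=O)/[CH:4]=[N+:5](/C)[O-:9].C/[CH:1]=[CH:7]\CC#N>>CC(=O)[C@H:4]1[N:5](C)[O:9][C@@H:7](CC#N)[C@H:1]1C`, how high is the barrier, and what does that figure depend on?

In the nitrone `CC(=O)/[CH:4]=[N+:5](/C)[O-:9]`, C4 carries an acetyl group and a hydrogen, N5 carries a methyl group and the formal positive charge, and O9 carries the formal negative charge. In the alkene `C/[CH:1]=[CH:7]\CC#N`, C1 carries a methyl group and C7 a cyanomethyl group. In the same step, C4-C1 and O9-C7 form and close a five-membered ring of C4, N5, O9, C7 and C1. C4-N5 drops to a single bond, and so does C1-C7.

As drawn, from left to right, this step is a 1,3-dipolar cycloaddition of a nitrone to an alkene.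

From the structures one would expect a clearly downhill step, since two pi bonds would be traded for two sigma bonds. The forecaster reasoned that the drive would fall short of that of a bare terminal alkene, because the methyl and cyanomethyl groups would end up as cis neighbours on adjacent ring carbons. The nitrone would also give up some conjugation between its carbon-nitrogen double bond and the acetyl group. The forecaster argued that the acetyl group would make C4 electrophilic and keep the barrier from being prohibitive. The cis alkene should raise the barrier above that of a monosubstituted alkene.

The setting, unless another is named: electronic energy, ωB97M-V/def2-TZVP//B3LYP-D3(BJ)/def2-SVP, the gas phase, with a barrier measured from the separated molecules.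

For the exo transition state, with the acetyl carbonyl s-trans to the C4-N5 double bond, the calculation gives a barrier of 13.1 kcal/mol at ωB97M-V/def2-TZVP//B3LYP-D3(BJ)/def2-SVP in the gas phase, in electronic energy, above the separated molecules. Concerning the barrier, the blind forecast of 16.0 kcal/mol for the barrier in electronic energy above the separated molecules at ωB97M-V/def2-TZVP//B3LYP-D3(BJ)/def2-SVP in the gas phase came out 2.9 kcal/mol too high.

The answer depends first on the kind of energy. Zero-point energy brings a barrier of 14.4 kcal/mol at ωB97M-V/def2-TZVP//B3LYP-D3(BJ)/def2-SVP in the gas phase, in electronic energy with zero-point energy, above the separated molecules. Enthalpy brings a barrier of 13.7 kcal/mol at ωB97M-V/def2-TZVP//B3LYP-D3(BJ)/def2-SVP in the gas phase, in enthalpy, above the separated molecules. Free energy comes to a barrier of 28.2 kcal/mol at ωB97M-V/def2-TZVP//B3LYP-D3(BJ)/def2-SVP in the gas phase, in free energy (harmonic, 1 atm), above the separated molecules.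

The treatment of low modes after Grimme gives each vibration an entropy between that of a harmonic oscillator and that of a free rotor, closer to the rotor the softer the vibration, while zero-point energy and enthalpy stay harmonic. This treatment yields a barrier of 28.5 kcal/mol at ωB97M-V/def2-TZVP//B3LYP-D3(BJ)/def2-SVP in the gas phase, in free energy (low modes after Grimme, 1 atm), above the separated molecules. The standard state comes next, and the harmonic treatment now yields a barrier of 26.3 kcal/mol at ωB97M-V/def2-TZVP//B3LYP-D3(BJ)/def2-SVP in the gas phase, in free energy (harmonic, 1 M), above the separated molecules. The low-mode treatment in that standard state comes to a barrier of 26.6 kcal/mol at ωB97M-V/def2-TZVP//B3LYP-D3(BJ)/def2-SVP in the gas phase, in free energy (low modes after Grimme, 1 M), above the separated molecules.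

The answer depends also on the starting point of the count, which so far has been the separated molecules. The two partners can also form a complex, and from there the calculation has a barrier of 18.8 kcal/mol at ωB97M-V/def2-TZVP//B3LYP-D3(BJ)/def2-SVP in the gas phase, in electronic energy, above the complex of the two partners. The same zero in free energy carries a barrier of 23.1 kcal/mol at ωB97M-V/def2-TZVP//B3LYP-D3(BJ)/def2-SVP in the gas phase, in free energy (harmonic, 1 M), above the complex of the two partners. Counted from the complex of the two partners the barrier in electronic energy at B3LYP-D3(BJ)/def2-SVP in the gas phase is 8.1 kcal/mol higher than counted from the separated molecules. One caution: in a basis of this size each partner borrows the other's basis functions once the two are close, which lowers the complex and the transition state by a few kcal/mol against the separated molecules (basis-set superposition).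

The step ends in the ring `CC(=O)[C@@H]1[C@H](C)[C@H](CC#N)ON1C`. The path has a -26.9 kcal/mol reaction energy at ωB97M-V/def2-TZVP//B3LYP-D3(BJ)/def2-SVP in the gas phase, in electronic energy, between the minima at the two ends of the path. The geometry level gives a -19.2 kcal/mol reaction energy at B3LYP-D3(BJ)/def2-SVP in the gas phase, in electronic energy, between the minima at the two ends of the path. The two sides have a -32.8 kcal/mol reaction energy at ωB97M-V/def2-TZVP//B3LYP-D3(BJ)/def2-SVP in the gas phase, in electronic energy, between the separate, relaxed molecules of the two sides. The blind forecast of -25.0 kcal/mol for the reaction energy in electronic energy between the separate, relaxed molecules of the two sides at ωB97M-V/def2-TZVP//B3LYP-D3(BJ)/def2-SVP in the gas phase came out 7.8 kcal/mol too high.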